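Look at the groups on the reacting atoms in the scheme: `c1ccc([C:1]#[N+:6][CH2-:7])cc1.NC(=O)[CH:4]=[CH2:2]>>NC(=O)[C@H:4]1[C:1](c2ccccc2)=[N:6][CH2:7][CH2:2]1`. The step drawn here, read from left to right, is a 1,3-dipolar cycloaddition of a nitrile ylide to an alkene. On the left, `c1ccc([C:1]#[N+:6][CH2-:7])cc1` has a phenyl ring on C1, and C1 is triple-bonded to N6, which carries the formal plus charge. N6 is also bonded to C7, a methylene end with the formal minus charge. The partner, `NC(=O)[CH:4]=[CH2:2]`, is a terminal alkene: C2 is its methylene end, and C4 carries one hydrogen and a carboxamide group. The product, `NC(=O)[C@H:4]1[C:1](c2ccccc2)=[N:6][CH2:7][CH2:2]1`, is a five-membered cyclic imine with no formal charges. Two bonds are new on the product side: C1-C4 joins the phenyl-bearing carbon of the ylide to the amide-bearing carbon of the alkene, and C7-C2 joins the two methylene ends. C4-C2 drops to a single bond. No link between two atoms is gone altogether. The triple bond of the ylide appears in the ring as a carbon-nitrogen double bond, with the phenyl ring on its carbon. C4 is drawn as a stereocentre of one defined hand, bearing hydrogen, the carboxamide group, C1 and C2.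

The energies are electronic, in the gas phase; only the level of the energy changes: the geometries are those of B3LYP-D3(BJ)/def2-SVP; by reaction energy is meant the difference between the separate, relaxed molecules of the two sides. At B3LYP-D3(BJ)/def2-SVP this step's reaction energy is -72.8 kcal/mol; at B3LYP-D3(BJ)/def2-TZVP it is -67.4 kcal/mol; that is a shift of +5.4 kcal/mol. In this class, with 262 steps counted, the median shift is +4.9 kcal/mol, with eight of ten between +4.1 kcal/mol and +5.8 kcal/mol; this step, one of those counted, lies inside that span. On a further step of the class, add 4.9 kcal/mol to the value at B3LYP-D3(BJ)/def2-SVP, and the result estimates its reaction energy at B3LYP-D3(BJ)/def2-TZVP, allowing 0.9 kcal/mol (how far the span above reaches from its median); the margin is on the shift between the two levels alone, not on how accurate either level is. Applied to this step, the rule turns -72.8 kcal/mol into -67.9 kcal/mol (plus 4.9 kcal/mol); the value computed at B3LYP-D3(BJ)/def2-TZVP is -67.4 kcal/mol; the difference, 0.5 kcal/mol, is inside the margin. B3LYP-D3(BJ)/def2-TZVP puts this step's reaction energy too high: on the same geometries ωB97M-V/def2-TZVP gives -78.7 kcal/mol.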